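Start with what sits on the reacting atoms in `COC(=O)[c:7]1c(=O)o[cH:8][cH:1][cH:6]1.FC(F)(F)C(F)(F)[CH:9]=[CH2:3]>>COC(=O)[C@@:7]12C(=O)O[C@@H:8]([CH:1]=[CH:6]1)[C@H:9](C(F)(F)C(F)(F)F)[CH2:3]2`. C7 carries the ester group and is bonded to the ring carbonyl carbon. C8 carries a hydrogen and is bonded to the ring oxygen. On the alkene, C9 carries the pentafluoroethyl group and C3 is a methylene end.

The step drawn here, read from left to right, is a Diels-Alder reaction of a 2-pyrone with an alkene.

What changes? Two bonds form, C7-C3 and C8-C9. C3-C9, C7-C6 and C1-C8 each drop to a single bond, and C6-C1 rises to a double bond.

How high should the barrier be? From the structures one would expect two partners poorly suited to each other. The forecaster reasoned that the ring carbonyl, the ring oxygen and the ester group would pull density out of the diene. It reasoned that the pentafluoroethyl group would drain the alkene too, and it expected a large frontier orbital gap. It also expected a cost from the fluorinated group arriving at C8 beside the ring oxygen. The forecaster concluded that the barrier would stand above that of an activated cycloaddition.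

And the energy of the whole step? Two pi bonds traded for two sigma bonds should release energy. The forecaster reasoned that three things would eat into this: the lost delocalization of the pyrone, the bridged bicyclic product and the repulsive contacts of the fluorinated group. It expected a downhill step, though one smaller than a simple cycloaddition would give.

Now to the calculation. Before any energy, fix the convention: energies are given in electronic energy at ωB97M-V/def2-TZVP//B3LYP-D3(BJ)/def2-SVP in the gas phase, unless something else is named, and a barrier is counted from the separated molecules. The saddle point of this step has a barrier in electronic energy above the separated molecules at ωB97M-V/def2-TZVP//B3LYP-D3(BJ)/def2-SVP in the gas phase that comes to 19.5 kcal/mol. The blind forecast of 29.0 kcal/mol for the barrier in electronic energy above the separated molecules at ωB97M-V/def2-TZVP//B3LYP-D3(BJ)/def2-SVP in the gas phase lies 9.5 kcal/mol over the calculated value.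

From where do you count, though? You have two possible zeros, the separated molecules and the complex that the partners form. That same saddle point also has a barrier in electronic energy above the complex of the two partners at ωB97M-V/def2-TZVP//B3LYP-D3(BJ)/def2-SVP in the gas phase that comes to 26.5 kcal/mol. How far apart do the two zeros lie at the level of the geometries? Counted from the complex of the two partners the barrier in electronic energy at B3LYP-D3(BJ)/def2-SVP in the gas phase is 9.9 kcal/mol higher than counted from the separated molecules. Keep basis-set superposition in mind: with a double-zeta basis, partners that sit close use each other's basis functions, so the complex and the saddle point both come out a few kcal/mol too low relative to the separated molecules.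

Now hold the geometries fixed and change only the method. Side by side, the barrier in electronic energy above the separated molecules in the gas phase, always with the saddle point and the minima on both sides as optimised at B3LYP-D3(BJ)/def2-SVP, comes to 13.8 kcal/mol at B3LYP-D3(BJ)/def2-SVP, 25.4 kcal/mol at B3LYP/6-31G(d), 16.8 kcal/mol at M06-2X/6-311+G(d,p) and 19.5 kcal/mol at ωB97M-V/def2-TZVP. In electronic energy in the gas phase, the change from B3LYP-D3(BJ)/def2-SVP to B3LYP/6-31G(d)//B3LYP-D3(BJ)/def2-SVP raises the barrier, counted from the separated molecules, by 11.6 kcal/mol. Likewise, in electronic energy in the gas phase, the change from B3LYP-D3(BJ)/def2-SVP to M06-2X/6-311+G(d,p)//B3LYP-D3(BJ)/def2-SVP raises the barrier, counted from the separated molecules, by 3.0 kcal/mol.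

Where does the step lead? The path delivers a reaction energy of -24.5 kcal/mol in electronic energy between the minima at the two ends of the path at ωB97M-V/def2-TZVP//B3LYP-D3(BJ)/def2-SVP in the gas phase. It also carries a reaction energy of -18.0 kcal/mol in electronic energy between the minima at the two ends of the path at B3LYP-D3(BJ)/def2-SVP in the gas phase. The step comes to a reaction energy of -31.5 kcal/mol in electronic energy between the separate, relaxed molecules of the two sides at ωB97M-V/def2-TZVP//B3LYP-D3(BJ)/def2-SVP in the gas phase. The blind forecast of -18.0 kcal/mol for the reaction energy in electronic energy between the separate, relaxed molecules of the two sides at ωB97M-V/def2-TZVP//B3LYP-D3(BJ)/def2-SVP in the gas phase lies 13.5 kcal/mol over the calculated value.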